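`C/[CH:6]=[N:4]/[CH:2]=[C:1](\C)N`

Four atoms carry all the bond changes in this step: C1, C2, N4 and C6, and at the saddle point they form a ring of four atoms. The starting material is the open chain `C/[CH:6]=[N:4]/[CH:2]=[C:1](\C)N`. C1 holds a methyl group and an amino group and is drawn with a double bond to C2. C2 is joined to N4, and N4 is drawn with a double bond to C6, which holds a methyl group of its own. The two ends of this chain are C1 and C6.

In the product `C[CH:6]1[N:4]=[CH:2][C:1]1(C)N` these ends are joined, so a ring has closed. C1-C6 forms as the one new bond. C1-C2 drops to a single bond. C2-N4 rises to a double bond. C6-N4 drops to a single bond. No bond breaks.

As a bench chemist I read a barrier in a paper as a number tied to its method. How high is the climb to this ring closure? How far does that number depend on the method named beside it? And what does the dispersion term do to it?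

One convention comes before any energy: the level is B3LYP-D3(BJ)/def2-SVP in the gas phase and the energies are given in electronic energy, unless something else is named; a barrier is counted from the minimum at the reactant end of the path. The saddle point and the minima on both sides of it were optimised at that level, and every other level is a single point on those structures.

The shifts come ahead of the barriers. On the dispersion term, at B3LYP-D3(BJ)/def2-SVP, in electronic energy, the D3(BJ) dispersion term moves the barrier, counted from the minimum at the reactant end of the path, by 0.9 kcal/mol, which counts as about the same. For the remaining level, going from B3LYP-D3(BJ)/def2-SVP to ωB97M-V/def2-TZVP//B3LYP-D3(BJ)/def2-SVP, in electronic energy in the gas phase, moves the barrier, counted from the minimum at the reactant end of the path, by 0.9 kcal/mol, which counts as about the same.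

Now the barriers themselves, beginning with the level of the geometries: the barrier in electronic energy above the minimum at the reactant end of the path in the gas phase, always with the saddle point and the minima on both sides as optimised at B3LYP-D3(BJ)/def2-SVP, comes to 37.0 kcal/mol at B3LYP-D3(BJ)/def2-SVP, 37.8 kcal/mol at B3LYP/def2-SVP and 36.1 kcal/mol at ωB97M-V/def2-TZVP.

The other question is what the closed ring costs against the open chain. With the geometries' own level the computed result is a reaction energy in electronic energy between the minima at the two ends of the path at B3LYP-D3(BJ)/def2-SVP in the gas phase that comes to 14.1 kcal/mol. With the dispersion term left out, the calculation finds a reaction energy in electronic energy between the minima at the two ends of the path at B3LYP/def2-SVP//B3LYP-D3(BJ)/def2-SVP in the gas phase that comes to 15.3 kcal/mol. The third level yields a reaction energy in electronic energy between the minima at the two ends of the path at ωB97M-V/def2-TZVP//B3LYP-D3(BJ)/def2-SVP in the gas phase that comes to 7.6 kcal/mol.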